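`COC(=O)O[C:2]1=[CH:8][C@H:9](c2ccccc2)[O:1][C:3](=O)[CH2:6]1`

Look at the six-membered ring. C2 carries the carbonate group through an oxygen and is double bonded to C8, a ring carbon with one hydrogen on it. Next to C8 comes C9, which holds the phenyl group, a hydrogen and the ring oxygen O1. O1 is the ester oxygen of the lactone: it leads to the carbonyl carbon C3, and C3 is joined to the methylene carbon C6, which closes the ring back to C2. So the ring carbonyl has the methylene on one side and O1 on the other, and the phenyl-bearing carbon C9 sits on the other side of O1.

The step as drawn runs `COC(=O)O[C:2]1=[CH:8][C@H:9](c2ccccc2)[O:1][C:3](=O)[CH2:6]1>>COC(=O)O[C:2](/[CH:8]=[CH:9]/c1ccccc1)=[CH2:6].O=[C:3]=[O:1]`. The step drawn here, read from left to right, is a retro-hetero-Diels-Alder loss of carbon dioxide from a 3,6-dihydro-2-pyranone to a diene.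

Reading the two sides against each other, the ring comes apart at two places. C6-C3 breaks and C9-O1 breaks. C3 goes off with O1 and its own carbonyl oxygen as carbon dioxide, and O1-C3 rises to a double bond in that small molecule. C2, C6, C8 and C9 stay on as the carbon chain of the diene. In that chain, C6-C2 rises to a double bond, C8-C9 rises to a double bond, and C2-C8 drops to a single bond. The phenyl group stays on C9 and the carbonate group stays on C2, so the diene has a methylene at one end and the phenyl group at the other.

That leaves three things to ask. How high is the climb? Where on the path does the transition state lie? And do C9-O1 and C6-C3 change together, or one after the other?

For the numbers, energies are given in electronic energy at B3LYP-D3(BJ)/def2-SVP in the gas phase, unless something else is named, and a barrier is counted from the minimum at the reactant end of the path. Bond orders are Wiberg bond orders in the IAO basis.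

The place to watch on the way up is the pair of ring bonds that break, the one at the phenyl-bearing carbon and the one at the methylene. At 24% of the stretch of the path in which the bonds change the electronic energy at B3LYP-D3(BJ)/def2-SVP in the gas phase is 22.2 kcal/mol above the minimum at the reactant end of the path, with C6-C3 at 1.56 Å (bond order 0.90), C9-O1 at 1.87 Å (0.60).

Now the sequence of the two breaks. Along the path C9-O1 changes before C6-C3, and the path has a single stage. One mark to note on that stretch: C9-O1 is half changed at 36% of the stretch of the path in which the bonds change.

Where, then, is the top of the climb? The transition state comes at 53% of that stretch, and judged by how far the bond changes have come, the transition state is central. Look again at the two ring bonds at that saddle point: at the transition state, C9-O1 is further along than C6-C3.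

How high does the climb reach? The calculation gives a barrier in electronic energy above the minimum at the reactant end of the path at B3LYP-D3(BJ)/def2-SVP in the gas phase that comes to 28.6 kcal/mol. Beside it stands a barrier in electronic energy above the minimum at the reactant end of the path at ωB97M-V/def2-TZVP//B3LYP-D3(BJ)/def2-SVP in the gas phase that comes to 35.6 kcal/mol.

Past the top, the bond to watch is the carbon-carbon bond at the carbonyl. C6-C3 is half changed at 67% of the stretch of the path in which the bonds change.

The next place to look at is the same pair of ring bonds, further down the path. At 76% of the stretch of the path in which the bonds change the electronic energy at B3LYP-D3(BJ)/def2-SVP in the gas phase is 23.4 kcal/mol above the minimum at the reactant end of the path, with C6-C3 at 2.01 Å (bond order 0.32), C9-O1 at 2.42 Å (0.06).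

The point at 76% of that stretch is not the path's end: its energy stands 31.9 kcal/mol above the minimum at the product end of the path. The step has a reaction energy of -8.5 kcal/mol in electronic energy between the minima at the two ends of the path at B3LYP-D3(BJ)/def2-SVP in the gas phase.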